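Look first at who sits where in `COC[N:9]=[N+:1]=[N-:6].CCO[CH:5]=[C:8](C)C>>CCO[C@@H:5]1[N:6]=[N:1][N:9](COC)[C:8]1(C)C`: C5 carries an ethoxy group and one hydrogen, C8 carries two methyl groups, N9 carries a methoxymethyl group, and N6 is the bare end of the azide. N1 stands in the middle of the azide. The new bonds N9-C8 and N6-C5 form, and the product is a ring of five atoms. In the drawing C8-C5 drops to a single bond, and N9-N1 drops to a single bond.

As drawn, from left to right, this step is a 1,3-dipolar cycloaddition of an azide to an alkene.

The forecaster reasoned that the ethoxy group would push density onto C8. It thought that the two methyl groups would add to that push, which is probably mistaken: they enrich the alkene as a whole but polarise it towards C5. The match of this alkene with the azide should lower the cost against a plain alkene. The forming N9-C8 bond at a quaternary carbon should cost energy. The azide would also have to bend out of linearity, and that too should cost energy. For the reaction energy, the forecaster reasoned that turning two pi bonds into two sigma bonds should release energy. It thought that the weak nitrogen-nitrogen double bond of the ring and the compression at C8 would take back part of that gain.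

Note to self: one saddle point, several honest barriers. First the convention: unless something else is named, an energy here is an electronic energy at ωB97M-V/def2-TZVP on geometries from B3LYP-D3(BJ)/def2-SVP in the gas phase and a barrier is counted from the separated molecules.

On that footing the calculation finds a barrier that comes to 22.1 kcal/mol in electronic energy above the separated molecules at ωB97M-V/def2-TZVP//B3LYP-D3(BJ)/def2-SVP in the gas phase. The blind forecast of 19.0 kcal/mol for the barrier in electronic energy above the separated molecules at ωB97M-V/def2-TZVP//B3LYP-D3(BJ)/def2-SVP in the gas phase proved 3.1 kcal/mol too low.

Now up the ladder of energy kinds. Zero-point energy comes first, with a barrier that comes to 23.2 kcal/mol in electronic energy with zero-point energy above the separated molecules at ωB97M-V/def2-TZVP//B3LYP-D3(BJ)/def2-SVP in the gas phase. Enthalpy comes next, with a barrier that comes to 22.6 kcal/mol in enthalpy above the separated molecules at ωB97M-V/def2-TZVP//B3LYP-D3(BJ)/def2-SVP in the gas phase. Free energy then shows a barrier that comes to 37.1 kcal/mol in free energy (harmonic, 1 atm) above the separated molecules at ωB97M-V/def2-TZVP//B3LYP-D3(BJ)/def2-SVP in the gas phase. The treatment of the low modes brings a barrier that comes to 37.4 kcal/mol in free energy (low modes after Grimme, 1 atm) above the separated molecules at ωB97M-V/def2-TZVP//B3LYP-D3(BJ)/def2-SVP in the gas phase.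

The standard state of a free energy for dissolved molecules is the reference concentration at which each species is counted, here set in moles per litre. The harmonic treatment on that state has a barrier that comes to 35.2 kcal/mol in free energy (harmonic, 1 M) above the separated molecules at ωB97M-V/def2-TZVP//B3LYP-D3(BJ)/def2-SVP in the gas phase. The Grimme treatment on that state has a barrier that comes to 35.5 kcal/mol in free energy (low modes after Grimme, 1 M) above the separated molecules at ωB97M-V/def2-TZVP//B3LYP-D3(BJ)/def2-SVP in the gas phase.

So far every count began at the separated molecules. The other zero is the minimum where the two partners sit together. Counting from there gives a barrier that comes to 27.5 kcal/mol in electronic energy above the complex of the two partners at ωB97M-V/def2-TZVP//B3LYP-D3(BJ)/def2-SVP in the gas phase. The same zero carries a barrier that comes to 29.8 kcal/mol in free energy (low modes after Grimme, 1 M) above the complex of the two partners at ωB97M-V/def2-TZVP//B3LYP-D3(BJ)/def2-SVP in the gas phase. Counted from the complex of the two partners the barrier in electronic energy at B3LYP-D3(BJ)/def2-SVP in the gas phase is 7.3 kcal/mol higher than counted from the separated molecules. One caution: in a basis of this size each partner borrows the other's basis functions once the two are close, which lowers the complex and the transition state by a few kcal/mol against the separated molecules (basis-set superposition).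

Last, where the step leads. The step has a -32.8 kcal/mol reaction energy in electronic energy between the separate, relaxed molecules of the two sides at ωB97M-V/def2-TZVP//B3LYP-D3(BJ)/def2-SVP in the gas phase. The blind forecast of -24.0 kcal/mol for the reaction energy in electronic energy between the separate, relaxed molecules of the two sides at ωB97M-V/def2-TZVP//B3LYP-D3(BJ)/def2-SVP in the gas phase proved 8.8 kcal/mol too high. The path itself has a -24.5 kcal/mol reaction energy in electronic energy between the minima at the two ends of the path at ωB97M-V/def2-TZVP//B3LYP-D3(BJ)/def2-SVP in the gas phase. The geometry method has a -18.7 kcal/mol reaction energy in electronic energy between the minima at the two ends of the path at B3LYP-D3(BJ)/def2-SVP in the gas phase.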